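Question: for the ring closure `FC(F)(F)/[CH:3]=[CH:6]/[CH:7]=[CH2:9].NC(=O)[CH:4]=[CH2:8]>>NC(=O)[C@H:4]1[C@H:3](C(F)(F)F)[CH:6]=[CH:7][CH2:9][CH2:8]1` along its exo path, with the amide carbonyl s-cis to the reacting double bond beside it, how high is the barrier, how long are the two forming bonds at the saddle point, and where on the path does that saddle point lie?

The forecaster thought at once of a cycloaddition in which a four-carbon unit and a two-carbon unit close a ring in a single event. The forecaster reasoned that the trifluoromethyl group would pull electron density out of the four-carbon unit and leave it a reluctant donor. It reasoned that the amide group would make the other molecule only a weak acceptor, so that the stabilisation between the two should be small. The forecaster argued that the two substituted carbons would have to meet, and it thought that this contact should add to the cost. Bringing two molecules into one was expected to add an entropic penalty to the free energy, so the barrier was expected to be high. On the lengths, the forecaster reasoned that the bond between the two unsubstituted ends should form more readily and be the shorter one at the saddle point, while the bond between the substituted carbons should stay longer. From the distances it pictured and from a partly shifted double bond, the forecaster judged that the transition state would be central.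

Now the structures as drawn. To name the two molecules, partner A is `[CH2:9]=[CH:7]/[CH:6]=[CH:3]/C(F)(F)F`, which bears C3, C6, C7 and C9, and partner B is `[CH2:8]=[CH:4]C(N)=O`, which bears C4 and C8. In partner A the trifluoromethyl group stands on C3, and C9 is the methylene end of the chain. In partner B the amide group stands on C4, and C8 is the methylene end. Two bonds form, C9-C8 and C3-C4. C9-C7, C6-C3 and C8-C4 each drop to a single bond, and C7-C6 rises to a double bond. The product is `NC(=O)[C@@H]1CCC=C[C@H]1C(F)(F)F`, a six-membered carbocycle that keeps one double bond and bears the two substituents on neighbouring carbons. At the transition state the reacting atoms form a ring of six atoms.

The geometry of the saddle point comes next, one bond at a time. Between the two methylene ends the optimised structure has C9-C8 at 2.07 Å at the transition state. The forecast of 2.13 Å for C9-C8 is 0.06 Å longer than the calculated value and counts as a hit. Between the two substituted carbons the calculation finds C3-C4 at 2.45 Å. For this second distance, the forecast of 2.40 Å for C3-C4 is 0.05 Å shorter than the calculated value and counts as a hit. At the other end of the path the same two contacts stand as C9-C8 at 1.53 Å at the product end of the path and C3-C4 at 1.54 Å.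

How high is the climb to this structure? A convention is needed for the energies: the level is ωB97M-V/def2-TZVP//B3LYP-D3(BJ)/def2-SVP in the gas phase and the energies are given in free energy (low modes after Grimme, 1 atm), unless something else is named; a barrier is counted from the separated molecules. The computed result is a 33.3 kcal/mol barrier in free energy (low modes after Grimme, 1 atm) above the separated molecules at ωB97M-V/def2-TZVP//B3LYP-D3(BJ)/def2-SVP in the gas phase. As to this height, the blind forecast of 35.0 kcal/mol for the barrier in free energy (low modes after Grimme, 1 atm) above the separated molecules at ωB97M-V/def2-TZVP//B3LYP-D3(BJ)/def2-SVP in the gas phase lies 1.7 kcal/mol over the calculated value and counts as a hit. The ring closure as a whole comes with a reaction energy of -28.6 kcal/mol in free energy (low modes after Grimme, 1 atm) between the separate, relaxed molecules of the two sides at ωB97M-V/def2-TZVP//B3LYP-D3(BJ)/def2-SVP in the gas phase.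

How far have the bonds come at the saddle point? A word on the measures: the bond orders are of Wiberg's kind, in the IAO basis and the charges are IAO charges, at B3LYP-D3(BJ)/def2-SVP. For the bond of the methylene ends, C9-C8 has made 44% of its change in bond order at the transition state. For the bond of the substituted carbons, C3-C4 has made 28% of its change in bond order. Over both, the two forming bonds have made 36% of their change in bond order on average. On the place of the saddle point along the path, the blind forecast that the transition state would be central does not hold: the saddle point is early.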